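What could the forecaster see, and what could it not? It saw the structures, the bonds that change, the level and the medium; it saw no number of the calculation. The step as drawn is `COC(=O)[C:6]1=[C:5](CC#N)[CH2:2][O:8][C:7](=O)[CH2:4]1>>COC(=O)[C:6]([C:5](CC#N)=[CH2:2])=[CH2:4].O=[C:7]=[O:8]`. The step drawn here, read from left to right, is a retro-hetero-Diels-Alder loss of carbon dioxide from a 3,6-dihydro-2-pyranone to a diene.

What can anyone read off that drawing? The ring has six atoms: C6, C5, C2, O8, C7 and C4. The ester group sits on C6, the cyanomethyl group sits on C5, and C7 carries the carbonyl oxygen. C6 and C5 share the ring double bond. C4-C7 breaks and C2-O8 breaks. C5-C2 rises to a double bond, and so does C4-C6, while C6-C5 drops to a single bond. O8-C7 rises to a double bond in the carbon dioxide that departs. What does the drawing leave open? It holds no height for the barrier, no length for either breaking bond at the transition state, and no position of that state on the path.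

The forecaster reasoned that this loss of carbon dioxide would be strongly endothermic in electronic energy. It concluded that the transition state would lie on the product side. The forecaster expected a late transition state, with both breaking bonds already stretched. The forecaster thought that the ester group on C6 would conjugate with the developing diene, and that this would let C4-C7 lengthen easily. The forecaster judged that the cyanomethyl group on C5 would do no great work on the barrier. The forecaster argued that C2-O8 would be the weaker of the two bonds. The forecaster concluded with a figure for the barrier and a distance for each breaking bond, and it expected C4-C7 to be the longer of the two.

What has to be known about the breaking bonds? A sceptic asks where they begin, and then where they stand at the saddle point. Their starting values in the calculation are C4-C7 measuring 1.52 Å at the reactant end of the path and C2-O8 measuring 1.42 Å. The optimised saddle point has C4-C7 measuring 1.79 Å at the transition state, and the forecast of 2.25 Å for C4-C7 came out 0.46 Å too long. The other breaking bond comes next, with C2-O8 measuring 2.13 Å. The forecast of 2.05 Å for C2-O8 came out 0.08 Å too short, which counts as a hit.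

How high is the climb to that structure? Any height needs its terms fixed. The level is ωB97M-V/def2-TZVP//B3LYP-D3(BJ)/def2-SVP in the gas phase and the energies are given in electronic energy, unless something else is named; a barrier is counted from the minimum at the reactant end of the path. This ring faces a barrier of 48.9 kcal/mol in electronic energy above the minimum at the reactant end of the path at ωB97M-V/def2-TZVP//B3LYP-D3(BJ)/def2-SVP in the gas phase. The blind forecast of 39.0 kcal/mol for the barrier in electronic energy above the minimum at the reactant end of the path at ωB97M-V/def2-TZVP//B3LYP-D3(BJ)/def2-SVP in the gas phase came out 9.9 kcal/mol too low. What separates the two ends of the path in energy? Here the step has a reaction energy of -2.2 kcal/mol in electronic energy between the minima at the two ends of the path at ωB97M-V/def2-TZVP//B3LYP-D3(BJ)/def2-SVP in the gas phase. At this level and between these minima, the forecast of a strongly endothermic step does not hold.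

What remains to be known is how far each bond has come at the saddle point, and lengths alone give no common scale for that. Charges are IAO charges and bond orders are Wiberg bond orders in the IAO basis, at B3LYP-D3(BJ)/def2-SVP. The breaking bonds stand at C4-C7 with a bond order of 0.58 at the transition state and C2-O8 with a bond order of 0.31. The remaining ring bonds show C4-C6 with a bond order of 1.30, C5-C2 with a bond order of 1.47 and O8-C7 with a bond order of 1.51. The central bond of the emerging diene has C6-C5 with a bond order of 1.35.

Does charge shift along the breaking carbon-oxygen bond? On the oxygen the calculation has a charge of -0.32 e on O8 at the reactant end of the path, then a charge of -0.41 e on O8 at the transition state. The carbon at the other end of that bond has a charge of -0.05 e on C2 at the reactant end of the path, then a charge of -0.10 e on C2 at the transition state.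

Which of the two breaking bonds moves sooner? Along the path C2-O8 changes before C4-C7. Does the path pause anywhere on the way? The path has a single stage, with a synchronicity of 0.74 at the transition state. How much of each change is done at the saddle point? C4-C7 has made 39% of its change in bond order at the transition state, and C2-O8 has made 68% of its change in bond order. One question is left: where on the path does this structure stand? The two breaking bonds have made 54% of their change in bond order on average, and the blind forecast that the transition state would be late does not hold: this is a central transition state.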